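Bonds to make and break in `[cH:2]1[cH:6][cH:4][n:10][n:5][cH:9]1.C[C:7](C)=[CH2:8]>>C[C:7]1(C)[C@@H:9]2[CH:2]=[CH:6][C@@H:4]([N:10]=[N:5]2)[CH2:8]1`: C4-C8 forms, C9-C7 forms, and nothing breaks.

As drawn, from left to right, this step is a Diels-Alder reaction of an azine with an alkene or allene.

Left side, two molecules. The azine `[cH:2]1[cH:6][cH:4][n:10][n:5][cH:9]1` is pyridazine, a six-membered aromatic ring of four carbons and two adjacent nitrogens, N10 and N5. Its reacting atoms are the ring carbons C4 and C9, and each carries one hydrogen. The alkene `[CH2:8]=[C:7](C)C` is isobutene. Its two reacting atoms are unlike: C7 carries two methyl groups and no hydrogen, while C8 is a terminal methylene carbon with two hydrogens. The dimethyl end, C7, goes to C9, and the methylene end, C8, goes to C4.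

Right side, one molecule: `C[C:7]1(C)[CH2:8][C@H:4]2[CH:6]=[CH:2][C@@H:9]1[N:5]=[N:10]2`, a bicycle with C4 and C9 as its bridgeheads, both drawn as stereocentres. Three two-atom bridges link them: N10 and N5, C2 and C6, C8 and C7. C7 is now a quaternary carbon.

The rest of the change is in bond order. C8-C7 drops to a single bond. C4-N10, N5-C9, C6-C4 and C2-C9 each drop to a single bond. N10-N5 rises to a double bond, and C2-C6 rises to a double bond. The aromatic ring of the azine is gone on the product side.

Each reaction energy is the difference between the separate, relaxed molecules of the two sides: what the product side has, less what the reactant side has; energies, geometries and harmonic frequencies alike come from B3LYP-D3(BJ)/def2-SVP, gas phase; in this class two molecules become one; 298.15 K, every species an ideal gas at 1 atm. In electronic energy the reaction energy is -6.4 kcal/mol, in free energy 11.0 kcal/mol: this step's correction comes to +17.4 kcal/mol. The entropy term alone comes to +14.7 kcal/mol: the product is one molecule where two moved and turned freely, and that motion is now vibration; beside the entropy term stands +2.7 kcal/mol of zero-point energy and thermal enthalpy. Class aside, over 22,021 computed steps in which two molecules become one, none larger than 28 non-hydrogen atoms, around a median of +18.1 kcal/mol, four in five of the corrections lie from +16.1 kcal/mol to +19.7 kcal/mol; where no class is known, add 18.1 kcal/mol to the electronic reaction energy and keep a margin of 2.0 kcal/mol. That margin comes from the classes counted, most of them cycloadditions, and does not hold for every class: many steps that join two molecules add only about 15 kcal/mol. Among 586 counted steps of this class the median correction is +18.7 kcal/mol; +17.4 kcal/mol to +20.2 kcal/mol holds four in five; this step lies at the lower end of that range. The reaction energy in free energy of a further step of this class is estimated by its electronic reaction energy plus 18.7 kcal/mol, the margin being 1.5 kcal/mol (how far that range reaches from its median); the margins told here describe the correction's spread, not the reaction energy's accuracy. The coarser rule, worked on this step, gives 11.7 kcal/mol where the calculation has 11.0 kcal/mol: 0.7 kcal/mol apart, inside the coarser rule's margin of 2.0 kcal/mol. The class's rule, worked likewise: -6.4 kcal/mol plus 18.7 kcal/mol gives 12.3 kcal/mol, 1.3 kcal/mol from the computed 11.0 kcal/mol, inside the class's margin of 1.5 kcal/mol; of the two the rule by the count of molecules lands nearer.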